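`C[Si](C)(C)[N:7]=[N+:4]=[N-:6].N#C[C:8](C#N)=[CH2:9]`

Two bonds have to be made here, N7-C9 and N6-C8, and the drawing shows them in one reaction: `C[Si](C)(C)[N:7]=[N+:4]=[N-:6].N#C[C:8](C#N)=[CH2:9]>>C[Si](C)(C)[N:7]1[N:4]=[N:6][C:8](C#N)(C#N)[CH2:9]1`. No bond is lost outright. Instead, N7-N4 drops to a single bond, and C9-C8 drops to a single bond. The azide `C[Si](C)(C)[N:7]=[N+:4]=[N-:6]` carries a trimethylsilyl group on N7, its three nitrogens run N7, N4, N6 in a chain, and N4 bears a formal plus charge while N6 bears a formal minus charge. The alkene `[CH2:9]=[C:8](C#N)C#N` has both cyano groups on C8, and C9 is a methylene end. So N7, the nitrogen with the silicon on it, has to bond to the methylene end C9, and the terminal N6 has to bond to C8, the carbon with the two cyano groups. The product `C[Si](C)(C)[N:7]1[CH2:9][C:8](C#N)(C#N)[N:6]=[N:4]1` holds a ring of five atoms. Read round, the ring runs N7, N4, N6, C8, C9 and back to N7; the silicon group stays on N7, and both cyano groups stay on C8. The formal charges of the azide are gone from the drawing of the product.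

As drawn, from left to right, this step is a 1,3-dipolar cycloaddition of an azide to an alkene.

The drawing leaves two things open: where on the path the transition state lies, and how the two new bonds share the change. Two conventions come first. Unless something else is named, an energy here is an electronic energy at B3LYP-D3(BJ)/def2-SVP in the gas phase and a barrier is counted from the complex of the two partners. Bond orders are Wiberg bond orders in the IAO basis.

Start with the two contacts, N7-C9 and N6-C8: 25% of the way along the stretch of the path in which the bonds change, the electronic energy at B3LYP-D3(BJ)/def2-SVP in the gas phase lies 11.8 kcal/mol above the complex of the two partners; N7-C9 measures 2.19 Å (bond order 0.19), N6-C8 measures 2.69 Å (0.06).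

Where does the transition state lie? 48% of the stretch of the path in which the bonds change lies before the transition state. As for the bonds, the two forming bonds have made 39% of their change in bond order at the transition state, on average: by that measure (under 40% early, over 60% late) it is early; where it lies on the way, in per cent of the stretch, is another measure.

How high is the pass at that spot? The transition state comes with an 18.4 kcal/mol barrier above the complex of the two partners, in electronic energy at B3LYP-D3(BJ)/def2-SVP in the gas phase. Beside it stands a 20.8 kcal/mol barrier above the complex of the two partners, in electronic energy at ωB97M-V/def2-TZVP//B3LYP-D3(BJ)/def2-SVP in the gas phase.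

Do the two new bonds change together, or one after the other? Along the path N6-C8 lags behind N7-C9. Here N7-C9 has made half of its change by 47% of the stretch of the path in which the bonds change, while N6-C8 has made half of its change by 69% of that stretch.

Look again at N7-C9 and N6-C8: 49% of the way along the stretch of the path in which the bonds change, the electronic energy at B3LYP-D3(BJ)/def2-SVP in the gas phase lies 18.3 kcal/mol above the complex of the two partners; N7-C9 measures 1.84 Å (bond order 0.54), N6-C8 measures 2.44 Å (0.23).

The point at 49% of that stretch is not the path's end: its energy stands 22.5 kcal/mol above the minimum at the product end of the path. The calculation gives a reaction energy of -4.2 kcal/mol between the minima at the two ends of the path, in electronic energy at B3LYP-D3(BJ)/def2-SVP in the gas phase.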